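`Brc1ccc(/[CH:8]=[CH:9]\[CH2:6][O:3][C:2]#[N:1])cc1>>Brc1ccc([C@@H:8]([N:1]=[C:2]=[O:3])[CH:9]=[CH2:6])cc1`

`C1CCC(/[CH:8]=[CH:9]\[CH2:6][O:3][C:2]#[N:1])C1>>C1CCC([C@@H:8]([N:1]=[C:2]=[O:3])[CH:9]=[CH2:6])C1`

One class holds both reactions shown: taken from left to right as drawn, either one is a [3,3]-sigmatropic rearrangement of an allylic cyanate or thiocyanate to an isocyanate or isothiocyanate.

The one change between the two structures is the group on C8: a 4-bromophenyl ring in the 4-bromophenyl member, a cyclopentyl ring in the cyclopentyl member. On the left-hand side, each member is an allylic cyanate. The cyano carbon C2 carries N1 by a triple bond and is tied through O3 to the methylene carbon C6, and C6 is bonded to C9, with the double bond running between C9 and C8. On the right-hand side, each member is an allylic isocyanate. N1, C2 and O3 make up the isocyanate group, attached through N1 to C8, and the double bond stands at the chain end, between C9 and C6. C8 is a stereocentre there, drawn with one configuration. In both members the right-hand side has the new bond N1-C8, and O3-C6 is lost. C2-O3 rises to a double bond, C6-C9 rises to a double bond, C9-C8 drops to a single bond, and N1-C2 drops to a double bond. The changed group stays on C8 on both sides, so it sits directly on an atom whose bonds change. C9 is the next atom along the chain, and C6, which loses O3, stands two bonds from C8.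

The level B3LYP-D3(BJ)/def2-SVP and the gas phase are common to the four reaction energies; a reaction energy is, for both members, the difference between the reactant and the product, each at its lowest located minimum, left-hand side subtracted from right-hand side; lower means more negative or less positive, and a lower member is named only where the two differ by more than 1.0 kcal/mol; reactants and products keep the structures optimised at B3LYP-D3(BJ)/def2-SVP, where their harmonic frequencies are computed as well; each free energy is that of ideal gases at 1 atm and 298.15 K.

Taken in electronic energy, the reaction energy is -27.6 kcal/mol in the 4-bromophenyl member's case and -30.2 kcal/mol in the cyclopentyl member's; the two differ by 2.6 kcal/mol, with the cyclopentyl member the lower.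

In free energy, -29.0 kcal/mol is computed as the reaction energy of the 4-bromophenyl member, -28.6 kcal/mol as that of the cyclopentyl member, 0.4 kcal/mol from each other: no lower member is named.

Run the cyclopentyl member's reaction forwards and the 4-bromophenyl member's backwards, on paper: the energy of that exchange is the cyclopentyl member's reaction energy less the 4-bromophenyl member's.

The 4-bromophenyl member's reaction energy shifts by -1.4 kcal/mol between electronic energy and free energy; the cyclopentyl member's shifts by +1.6 kcal/mol: the difference goes from -2.6 kcal/mol to +0.4 kcal/mol, a change of 3.0 kcal/mol.

In this class, where 205 pairs of 147 reactions are counted, the median sizes are 0.6 kcal/mol for the shift of a reaction energy and 0.7 kcal/mol for the change of a difference; in eight pairs out of ten the change stays at 1.3 kcal/mol or less; a lower member can be named in electronic energy in 151 pairs: in free energy the same member is lower in 121, the other in none, and the call is too close in 30; this pair is part of that count.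

If the pair is a new one of this class, no correction is applied: the difference in electronic energy is taken over in free energy, and eight times out of ten that misses by 1.3 kcal/mol or less; the lower member stays the lower in 121 of 151 pairs that can be ranked; for a single reaction energy the median shift, 0.6 kcal/mol, is not above the 0.7 kcal/mol by which a difference changes; the 1.3 kcal/mol reflects how the differences scatter, not how accurate the harmonic treatment is.

The rule, applied to this pair, misses by 3.0 kcal/mol, outside the 1.3 kcal/mol allowed; the cyclopentyl member lies lower in electronic energy, while in free energy no lower member can be named.

How often such an estimate holds was counted on some computed cases of the class; for further cases it may hold less often.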